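Question: for the reaction `c1c[c:7]([N+:9]#[C-:2])co1>>c1c[c:7]([C:2]#[N:9])co1`, which bonds change, and how high is the barrier of this step?

The reacting ring atom is C7, a carbon of the five-membered furan ring, which holds one oxygen and four carbons. C7 bears no hydrogen: it carries the substituent and is bonded to two ring carbons, each of which bears a hydrogen. One of these neighbours is bonded to the ring oxygen; the other is bonded to the remaining ring carbon, which completes the ring back to the oxygen. C7 thus stands one atom away from the ring oxygen. In the reactant the substituent is an isocyano group, attached through nitrogen: N9 is bonded to C7 and joined by a triple bond to C2, the terminal carbon. As drawn, N9 bears a formal positive charge and C2 a formal negative charge.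

In the product the two atoms stand the other way round: C2 is bonded to C7, N9 is the terminal atom, and the triple bond between them remains. This is a cyano group, and neither atom bears a formal charge. The furan ring is drawn alike on both sides, with the same five atoms, the same connections and the same ring hydrogens. C7 exchanges one partner for another: C7-C2 forms and C7-N9 breaks. No other atom enters the reaction. Reactant and product are isomers, with one molecule on each side, and the barrier in question belongs to the single saddle point between these two minima.

Each number in a solvent rests on single points at the gas-phase geometries, in electronic energy at B3LYP-D3(BJ)/def2-SVP, and is set against the gas phase; the barrier is counted from the minimum at the reactant end of the path; up to 0.5 kcal/mol counts as about the same. This step has a barrier of 41.6 kcal/mol in the gas phase. With the conductor-like model, acetonitrile raises the barrier by 0.4 kcal/mol; toluene raises it by 0.2 kcal/mol: both count as about the same as in the gas phase. With SMD, acetonitrile lowers the barrier by 0.4 kcal/mol; toluene lowers it by 0.3 kcal/mol: both count as about the same as in the gas phase. Between the conductor-like model and SMD the barrier differs most for acetonitrile: by 0.8 kcal/mol, SMD's being the lower. The charges are IAO charges. The labelled atoms are the furan ring carbon C7, the nitrogen N9 and the carbon C2 of the substituent, and at them C7-C2 forms and C7-N9 breaks. The labelled atoms bear about as much charge, whatever its sign, at the transition state as at the reactant end of the path: within 0.10 e. Of every 100 of the 8,461 steps computed alike whose labelled atoms bear about as much charge, signs aside, at the transition state, within 0.10 e, acetonitrile in the conductor-like model lowers the barrier in 54, leaves it about the same in 33 and raises it in 13: this step is one of the 33 with about the same barrier; in SMD acetonitrile leaves this step's barrier about the same.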